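Student: How close can somebody come to this transition state with nothing but the drawn structures to go on?

Let us begin with what the forecaster could see, and what stayed hidden. It had the reactant `C[NH:2]C[C:5](N)(N)[CH3:9]`, the two products `C[N:2]1C[C:5]1(N)N` and `[CH4:9]`, the list of bonds that change, and the method and medium that were going to be used. It had no energy, no length and no charge from the calculation.

The drawing itself says this. N2 carries a methyl group and H2, and a methylene group joins it to C5. C5 bears two amino groups and the methyl carbon C9. On the way to the products N2-H2 breaks and C5-C9 breaks, while C9-H2 forms and C5-N2 forms. The cyclic product holds a three-membered ring. The other product is methane.

The reacting atoms N2, H2, C9 and C5 make up a ring of four atoms at the saddle point.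

From here on comes the forecaster's reasoning. The forecaster reasoned that a methyl group would be a very poor leaving group. It reasoned that the hydrogen would have to move from nitrogen to carbon in the same motion. The forecaster argued that an exchange across four centres should be unfavourable in its orbitals, and it expected a very large barrier from that. The forecaster thought the two amino groups on C5 could support a growing positive charge there, and it thought this would loosen the bond to the methyl group somewhat. It reasoned that the small ring would give a poor return for the new bond to nitrogen. The forecaster judged the energy change of the reaction to be near balance, so it expected a central transition state. In the forecaster's view the hydrogen would be roughly midway in its transfer, and the ring-closing bond would still be stretched.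

Now to the computed saddle point, starting with the hydrogen in flight. At the start the optimised structure has N2-H2 at 1.02 Å at the reactant end of the path, and on arrival the new bond to carbon is C9-H2 at 1.10 Å at the product end of the path. Between these two, the saddle point shows N2-H2 at 1.31 Å at the transition state and C9-H2 at 1.43 Å. For the hydrogen's new bond, the forecast of 1.45 Å for C9-H2 came out 0.02 Å too long, which counts as a hit.

Next comes the heavy-atom side of the four-atom ring. The departing methyl group starts with C5-C9 at 1.53 Å at the reactant end of the path, and the geometry at the top of the path has C5-C9 at 2.66 Å at the transition state and C5-N2 at 2.48 Å. The forecast of 2.05 Å for C5-N2 came out 0.43 Å too short.

How far has each bond come? A word on the measures used: the charges are IAO charges and the bond orders are of Wiberg's kind, in the IAO basis, at B3LYP-D3(BJ)/def2-SVP. By these measures C5-C9 stands at 85% of its change in bond order at the transition state, and C5-N2 stands at 8% of its change in bond order. For the two bonds to hydrogen, N2-H2 stands at 53% of its change in bond order, and C9-H2 stands at 51% of its change in bond order. Over the whole set, the four forming and breaking bonds have made 49% of their change in bond order on average. On the place of the saddle point along the path, the blind forecast that the transition state would be central holds: the saddle point is central.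

That leaves the height. The convention for it: barriers are counted from the minimum at the reactant end of the path; unless something else is named they are given in electronic energy, in the gas phase, at ωB97M-V/def2-TZVP//B3LYP-D3(BJ)/def2-SVP. The climb from the reactant is a barrier in electronic energy above the minimum at the reactant end of the path at ωB97M-V/def2-TZVP//B3LYP-D3(BJ)/def2-SVP in the gas phase that comes to 77.6 kcal/mol. Against this figure, the blind forecast of 80.0 kcal/mol for the barrier in electronic energy above the minimum at the reactant end of the path at ωB97M-V/def2-TZVP//B3LYP-D3(BJ)/def2-SVP in the gas phase came out 2.4 kcal/mol too high.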